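`O=C(c1cccc([C:9]2=[CH:6][C:5](=[O:2])[C:10](=[O:1])[O:8]2)c1)C(F)(F)F`

Reactant and products with their labels, the aryl group on C9 and the hydrogen on C6 in plain view: `O=C(c1cccc([C:9]2=[CH:6][C:5](=[O:2])[C:10](=[O:1])[O:8]2)c1)C(F)(F)F>>O=C(c1cccc([C:9]([CH:6]=[C:5]=[O:2])=[O:8])c1)C(F)(F)F.[C-:10]#[O+:1]`. The step drawn here, read from left to right, is a loss of carbon monoxide from a furan-2,3-dione to an alpha-oxoketene.

Start with the reactant, `[O:2]=[C:5]1[CH:6]=[C:9](c2cccc(C(=O)C(F)(F)F)c2)[O:8][C:10]1=[O:1]`. Its ring has five members, four carbons and one oxygen: O8, C9, C6, C5 and C10. C10 is a carbonyl carbon bearing O1, and it is bonded to the ring oxygen O8, an ester-type link inside the ring. C5 is a ketone carbon bearing O2, bonded directly to C10, which puts two carbonyl groups on neighbouring ring atoms. C6 carries one hydrogen and is double-bonded to C9. C9 stands between C6 and O8 and carries the benzene ring. That benzene ring has a second substituent, meta to C9: a trifluoroacetyl group, a ketone with a trifluoromethyl group on its carbonyl carbon. This group is drawn the same on both sides of the arrow, and none of its atoms has a label.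

Now the changes. Two bonds break, O8-C10 and C10-C5, and both of them are bonds to C10. That leaves C10 bonded to O1 alone, and C10-O1 rises to a triple bond, giving `[C-:10]#[O+:1]` with a formal minus charge on C10 and a formal plus charge on O1. O8-C9 rises to a double bond. C6-C9 drops to a single bond, and C5-C6 rises to a double bond. The five-membered ring is gone in `[O:2]=[C:5]=[CH:6][C:9](=[O:8])c1cccc(C(=O)C(F)(F)F)c1`, an open chain with two new features: C9 is now a ketone carbon bearing the aryl group, and C5 is the central carbon of a ketene, with double bonds to C6 and O2.

Both barriers count from the reactant at its lowest located minimum, at B3LYP-D3(BJ)/def2-SVP, with geometries and harmonic frequencies of that level, as an ideal gas at 298.15 K and 1 atm; in this class one molecule passes through the saddle point. Added here are the changes in zero-point energy and thermal enthalpy and the entropy term, which is minus the temperature times the change in entropy. In electronic energy 27.3 kcal/mol, in free energy 22.7 kcal/mol: this reaction's correction comes to -4.6 kcal/mol. One molecule keeps its translation and nearly all its rotation: the entropy term alone comes to -2.6 kcal/mol. In the 313 reactions counted for this class the median correction is -4.0 kcal/mol, four in five from -4.5 kcal/mol to -3.2 kcal/mol; here it lies under that range. Taking 4.0 kcal/mol off the electronic barrier of each of these reactions gave the one in free energy to within 0.8 kcal/mol in at least four cases in five: the margin to keep. 27.3 kcal/mol less 4.0 kcal/mol leaves 23.3 kcal/mol; computed: 22.7 kcal/mol; the gap, 0.6 kcal/mol, lies inside the margin; the margin is the longer of that range's two sides from the median, so a reaction beyond the end nearer the median can still lie inside it.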